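`C[C:3]#[N+:1][N-:8]/[CH:7]=[N:2]/C(F)F`

Which bonds have to be made and broken among C3, N1, N8, C7 and N2? Look at the drawing: `C[C:3]#[N+:1][N-:8]/[CH:7]=[N:2]/C(F)F>>C[c:3]1[n:1][n:8][cH:7][n:2]1C(F)F`. The step drawn here, read from left to right, is a ring closure of an N-imidoyl nitrile imine to a 4H-1,2,4-triazole. What do you see in the reactant? An open chain: C3 carries a methyl group and is triple-bonded to N1, which has a formal positive charge, and N8, its neighbour, has the formal negative charge. N8 is joined to C7, which carries one hydrogen and is double-bonded to N2, and N2 carries a difluoromethyl group. Which bond is new? C3-N2 forms, the one bond drawn as forming, and nothing is drawn as breaking. And the others? C3-N1 drops from a triple to a double bond, C7-N2 drops to a single bond, and N8-C7 rises to a double bond. The product is a neutral five-membered ring, its atoms in the order C3, N1, N8, C7, N2. All barriers rest on electronic energies from B3LYP-D3(BJ)/def2-SVP; the zero of every barrier is the reactant at its lowest located minimum; no structure was relaxed in a solvent model: each such model acts on the gas-phase geometries as they are. The barrier of this step is 6.6 kcal/mol in the gas phase, 7.8 kcal/mol in a conductor-like polarizable continuum model of acetonitrile: the change of medium shifts the barrier by +1.2 kcal/mol. In the class as counted, 44 steps, the same change of medium shifts the barrier by +0.9 kcal/mol in the median, and by +0.3 kcal/mol to +1.4 kcal/mol in eight of ten; this step is one of the counted; it lies within that span. When a further step of the class is taken up, add 0.9 kcal/mol to the value in the gas phase, and the result estimates that step's barrier in the conductor-like model of acetonitrile; that estimate has a margin of 0.6 kcal/mol, the span's greatest distance from the median; the margin tells how well the one medium's barrier can stand in for the other's, nothing on the continuum model's accuracy; with 0.6 kcal/mol of margin on 0.9 kcal/mol, eight cases of ten share the sign of the shift, while its size runs from +0.3 kcal/mol to +1.4 kcal/mol. With this step's own numbers the rule reads 6.6 kcal/mol plus 0.9 kcal/mol, or 7.5 kcal/mol, while the conductor-like model of acetonitrile gives 7.8 kcal/mol, so that 0.3 kcal/mol lies between the two, inside the margin; the barrier in the gas phase, left as it is, lies 1.2 kcal/mol from the value computed in the conductor-like model of acetonitrile.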